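What could the forecaster see, and what could it not? It had the two structures, the bonds marked to change, the level, the medium and the question. It had no number from any calculation. The drawing it faced was `CC(=O)c1ccc([C:6](=[O:7])[N:3](C)[SiH3:8])cc1>>CC(=O)c1ccc(/[C:6]([O:7][SiH3:8])=[N:3]\C)cc1`. As drawn, from left to right, this step is a 1,3-shift of a silyl group from nitrogen to oxygen. Read off the two sides, Si8 is bonded to N3 on the left and to O7 on the right, and N3 and O7 are both bonded to C6. Si8-O7 forms and Si8-N3 breaks. In the drawing, C6-O7 drops to a single bond and N3-C6 rises to a double bond.

From so little, what can be argued? The forecaster pictured silicon bound to N3 and O7 at once at the top of the path. It reasoned that silicon would tolerate such an arrangement well. The forecaster argued that O7 would be a ready acceptor for silicon. It thought the acetyl group on the ring would slightly reduce the barrier. The shift should therefore be facile, in the forecaster's view. The forecaster assumed that the two ends of the path would lie close in energy. It concluded that the transition state should sit near the midpoint. Si8-N3 and Si8-O7 should both be stretched there beyond their equilibrium values.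

Each of these claims needs a number before it can be weighed. The terms of any height have to be fixed at the outset. Unless something else is named, an energy here is an electronic energy at ωB97M-V/def2-TZVP on geometries from B3LYP-D3(BJ)/def2-SVP in the gas phase, and a barrier is counted from the minimum at the reactant end of the path. How do the two ends compare? The calculation gives a reaction energy of 3.1 kcal/mol in electronic energy between the minima at the two ends of the path at ωB97M-V/def2-TZVP//B3LYP-D3(BJ)/def2-SVP in the gas phase. Does any stop lie between them? The path runs in one stage. How high is the climb? Next comes a barrier of 10.3 kcal/mol in electronic energy above the minimum at the reactant end of the path at ωB97M-V/def2-TZVP//B3LYP-D3(BJ)/def2-SVP in the gas phase. The blind forecast of 22.0 kcal/mol for the barrier in electronic energy above the minimum at the reactant end of the path at ωB97M-V/def2-TZVP//B3LYP-D3(BJ)/def2-SVP in the gas phase came out 11.7 kcal/mol too high.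

A height leaves open where the atoms stand at the top, so the distances come next. The bond that breaks starts out as Si8-N3 at 1.80 Å at the reactant end of the path. The optimised structure has Si8-N3 at 2.01 Å at the transition state. The forecast of 2.05 Å for Si8-N3 came out 0.04 Å too long, which counts as a hit. The new bond ends up as Si8-O7 at 1.72 Å at the product end of the path, and the optimised structure has Si8-O7 at 1.92 Å at the transition state. The forecast of 2.00 Å for Si8-O7 came out 0.08 Å too long, which counts as a hit.

Distances alone say little about the bonding, so what do the electrons do? Bond orders are Wiberg bond orders in the IAO basis and charges are IAO charges, at B3LYP-D3(BJ)/def2-SVP. The transition state carries a bond order of 0.47 for Si8-N3 at the transition state and a bond order of 0.46 for Si8-O7. Between the two heavy atoms and the central carbon, it carries a bond order of 1.52 for N3-C6 and a bond order of 1.26 for C6-O7. Where does the charge stand? The reactant end has Si8 with a charge of 0.75 e at the reactant end of the path, N3 with a charge of -0.43 e and O7 with a charge of -0.48 e. The transition state has Si8 with a charge of 0.78 e at the transition state, N3 with a charge of -0.34 e and O7 with a charge of -0.54 e.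

How far has each bond come? Si8-O7 has covered 59% of the way to its product bond order, and Si8-N3 has covered 46% of the way to its product bond order. On average the two forming and breaking bonds stand at 53% of their change in bond order. One question remains, the place of the transition state on the path. The blind forecast that the transition state would be central holds: the transition state is central.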